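The step as drawn is `CC[C:6](C)=[N+:7]=[N-:9].C[CH:8]=[CH2:2]>>CC[C@:6]1(C)[N:7]=[N:9][C@H:8](C)[CH2:2]1`. The step drawn here, read from left to right, is a 1,3-dipolar cycloaddition of a diazo compound to an alkene.

In the diazo compound, `CC[C:6](C)=[N+:7]=[N-:9]`, C6 carries an ethyl group and a methyl group and is doubly bonded to N7, which bears the formal positive charge, while the terminal N9 bears the formal negative charge. The alkene, `[CH2:2]=[CH:8]C`, is propene: C8 carries a methyl group and one hydrogen, and C2 is a methylene end. The product, `CC[C@@:6]1(C)[CH2:2][C@@H:8](C)[N:9]=[N:7]1`, is one uncharged molecule with a five-membered ring of three carbons and two nitrogens, joined in the sequence C6, N7, N9, C8, C2, with a double bond between the two nitrogens. C6-C2 and N9-C8 are the new bonds, each joining an atom of the diazo compound to an atom of the alkene. C6-N7 drops to a single bond, and C2-C8 drops to a single bond. C6 and C8 are drawn as stereocentres in the product.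

Each reaction energy is taken between the separate, relaxed molecules of the two sides; one set of geometries, optimised at B3LYP-D3(BJ)/def2-SVP, serves both levels; electronic energies in the gas phase are used throughout. This step's reaction energy reads -40.3 kcal/mol at M06-2X/def2-TZVP and -44.2 kcal/mol at ωB97M-V/def2-TZVP: the reaction energy shifts by -3.9 kcal/mol. For this class (719 counted steps), the shift has a median of -4.3 kcal/mol, eight of ten from -4.9 kcal/mol to -3.6 kcal/mol; among those counted, this step lies inside that span. On a further step of the class, the reaction energy at ωB97M-V/def2-TZVP is estimated as the one at M06-2X/def2-TZVP less 4.3 kcal/mol, allowing 0.7 kcal/mol (how far the span above reaches from its median); such a margin covers the move from one level to the other and says nothing of the error left at the second. For this step the rule yields -40.3 kcal/mol less 4.3 kcal/mol, that is -44.6 kcal/mol; the calculation at ωB97M-V/def2-TZVP has -44.2 kcal/mol, 0.4 kcal/mol away, inside the margin.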